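Which bond is made and which is broken in `CCC/[CH:7]=[CH:2]/[CH2:8][O:9][C:6](N(C)C)=[S:4]>>CCC[C@@H:7]([CH:2]=[CH2:8])[S:4][C:6](N(C)C)=[O:9]`? S4-C7 forms, and O9-C8 breaks. The drawing demands more than those two changes: C6-O9 rises to a double bond, S4-C6 drops to a single bond, C8-C2 rises to a double bond, and C2-C7 drops to a single bond. As drawn, from left to right, this step is a [3,3] rearrangement of an O-allylic thiono compound to the S-allylic thiolo compound, drawn as one step. At the transition state the reacting atoms form a ring of six atoms, in a chair.

A sceptic wants to know how high this saddle point stands, and a lone number settles nothing until its terms are stated. What kind of energy is meant? Counted from where? With which method, and in which medium? Here the level is ωB97M-V/def2-TZVP//B3LYP-D3(BJ)/def2-SVP in the gas phase, energies are told in electronic energy and a barrier is measured from the reactant at its lowest located minimum, save where something else is named. On those terms, the climb comes out as a barrier of 31.1 kcal/mol at ωB97M-V/def2-TZVP//B3LYP-D3(BJ)/def2-SVP in the gas phase, in electronic energy, above the reactant at its lowest located minimum.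

Now the starting point. One molecule leaves no separated partners to argue over, yet the path leading to the saddle point begins at a minimum of its own. What does the count give from there? The same saddle point stands at a barrier of 31.7 kcal/mol at ωB97M-V/def2-TZVP//B3LYP-D3(BJ)/def2-SVP in the gas phase, in electronic energy, above the minimum at the reactant end of the path.

Next, the method. What happens when the structures stay fixed and the energy alone is evaluated anew? On the geometries optimised at B3LYP-D3(BJ)/def2-SVP, the saddle point's and those of the minima on both sides, the barrier in electronic energy above the reactant at its lowest located minimum in the gas phase comes to 26.4 kcal/mol at B3LYP-D3(BJ)/def2-SVP, 25.3 kcal/mol at B3LYP-D3(BJ)/6-31G(d), 24.2 kcal/mol at B3LYP-D3(BJ)/def2-TZVP, 32.7 kcal/mol at M06-2X/def2-TZVP and 31.1 kcal/mol at ωB97M-V/def2-TZVP. How far does each step away from the geometry's own level carry the number? With the same functional and another basis set, from B3LYP-D3(BJ)/def2-SVP to B3LYP-D3(BJ)/6-31G(d)//B3LYP-D3(BJ)/def2-SVP the barrier, counted from the reactant at its lowest located minimum, falls by 1.1 kcal/mol; both barriers are in electronic energy in the gas phase. With a further basis set, from B3LYP-D3(BJ)/def2-SVP to B3LYP-D3(BJ)/def2-TZVP//B3LYP-D3(BJ)/def2-SVP the barrier, counted from the reactant at its lowest located minimum, falls by 2.2 kcal/mol; both barriers are in electronic energy in the gas phase. With functional and basis set both changed, from B3LYP-D3(BJ)/def2-SVP to M06-2X/def2-TZVP//B3LYP-D3(BJ)/def2-SVP the barrier, counted from the reactant at its lowest located minimum, rises by 6.3 kcal/mol; both barriers are in electronic energy in the gas phase.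

One question remains on the barrier: what does a surrounding continuum do? At B3LYP-D3(BJ)/def2-SVP, in electronic energy, a conductor-like polarizable continuum model of acetonitrile in place of the gas phase lowers the barrier, counted from the reactant at its lowest located minimum, by 1.3 kcal/mol. The second model of that solvent deserves the same check, and there at B3LYP-D3(BJ)/def2-SVP, in electronic energy, the SMD (solvation model based on density) continuum model of acetonitrile in place of the gas phase moves the barrier, counted from the reactant at its lowest located minimum, by 0.6 kcal/mol: the two values count as about the same. Turning to the other solvent, at B3LYP-D3(BJ)/def2-SVP, in electronic energy, a conductor-like polarizable continuum model of toluene in place of the gas phase moves the barrier, counted from the reactant at its lowest located minimum, by 0.7 kcal/mol: the two values count as about the same. Its second model completes the check, and there at B3LYP-D3(BJ)/def2-SVP, in electronic energy, the SMD (solvation model based on density) continuum model of toluene in place of the gas phase moves the barrier, counted from the reactant at its lowest located minimum, by 0.1 kcal/mol: the two values count as about the same.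

Where does the step lead? The step has a -9.7 kcal/mol reaction energy at B3LYP-D3(BJ)/def2-SVP in the gas phase, in electronic energy, between the minima at the two ends of the path. It also has a -11.0 kcal/mol reaction energy at ωB97M-V/def2-TZVP//B3LYP-D3(BJ)/def2-SVP in the gas phase, in electronic energy, between the minima at the two ends of the path.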